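What does the step `C[O:3][CH3:8].[H]/[N:5]=[C:6](\C)OC>>CO[C:6](C)([NH:5][CH3:8])[O:3]C` do at its labelled atoms, and what barrier does it carry? In this step a carbon-nitrogen bond forms, a carbon-oxygen bond forms, a carbon-oxygen bond breaks and a carbon-nitrogen double bond becomes a single bond; the steps of its class, steps that start from two molecules, taken from a public data set and computed anew, all share this pattern of bonds between the same elements. The class takes in which changing bonds share an atom and leaves out all else in a structure; in size the members go up to 10 non-hydrogen atoms.

Two neutral molecules stand on the left. The first is dimethyl ether, `C[O:3][CH3:8]`: O3 carries two methyl groups, and the labelled one has C8 as its carbon, with three hydrogens and O3 as its one other neighbour. The second is a methyl imidate, `[H]/[N:5]=[C:6](\C)OC`: N5 carries one hydrogen and is double-bonded to C6, and C6 carries a methyl group and a methoxy group. The reacting carbon C6 therefore has three neighbours as drawn, and the reacting nitrogen N5 has two.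

The ether is cut at C8-O3, which breaks, and its two halves add across C6-N5. The methyl group with C8 goes to N5, where N5-C8 forms. The methoxy group with O3 goes to C6, where C6-O3 forms. C6-N5 drops to a single bond. At the saddle point N5, C6, O3 and C8 form a ring of four atoms. In the product, `[CH3:8][NH:5][C:6](C)(OC)[O:3]C`, C6 bears two methoxy groups, a methyl group and N5, and N5 bears C6, C8 and its hydrogen.

Electronic energies in the gas phase, barriers from the separated molecules; both levels on geometries from B3LYP-D3(BJ)/def2-SVP. At B3LYP/def2-SVP this step's barrier is 80.8 kcal/mol, at B3LYP-D3(BJ)/def2-SVP 74.2 kcal/mol: a move by -6.6 kcal/mol. Among the 70 steps of its class computed alike the median move is -5.7 kcal/mol; between -7.2 kcal/mol and -4.4 kcal/mol lie eight of ten: this step lies inside that span. The barrier at B3LYP-D3(BJ)/def2-SVP of a next step computed alike is estimated by its barrier at B3LYP/def2-SVP with the class's median added, give or take 1.5 kcal/mol: of the steps counted, eight of ten or more bear that out. On this step itself the barrier at B3LYP/def2-SVP lies 6.6 kcal/mol from the one at B3LYP-D3(BJ)/def2-SVP; the median added brings it to 75.1 kcal/mol, 0.9 kcal/mol away: within the allowance. This step belongs to the 70 steps counted.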